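A: Read the bonds off the drawing: `C1CC(CCC1)n1c(N(C[CH:2]=[CH2:8])C(Nc2ccccc2)=O)[c:9]c(C(C)(C)C)n1>>c1(C(C)(C)C)nn(C2CCCCC2)c2N(C[C@H:2]([CH2:8])[c:9]12)C(Nc1ccccc1)=O`. C2-C9 forms. C8-C2 falls to a single bond. No bond breaks as drawn.

B: What sits on the reacting atoms?

A: C9 is the radical carbon of the ring with two adjacent nitrogens. One ring neighbour bears the tert-butyl group; the other bears the nitrogen that carries the allyl chain and the phenylamino carbonyl group. C2 is the inner alkene carbon, joined to the methylene on that nitrogen. C8 is the terminal methylene, and in the product it is the radical centre.

B: Does the radical carbon reach C2 or C8?

A: C2, as drawn; C8 stays outside the new ring. In kind, the step is a five-membered ring closure by an aryl radical on an allyl group.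

B: How long is the forming bond at the saddle point?

A: The optimised transition state has a C2-C9 distance of 2.25 Å at the saddle point. The finished ring has C2-C9 at 1.52 Å in the path's last minimum.

B: And how long is C8-C2 across the structures?

A: The three structures show C8-C2 at 1.32 Å at the path's reactant end, C8-C2 measuring 1.35 Å in the transition structure and C8-C2 measuring 1.49 Å at the product end.

B: How high is the barrier for this closure?

A: For energies, barriers count from the minimum at the start of the path, as gas-phase electronic energy. Both energies and geometries were produced by a neural network potential named OrbMol v2. The calculation arrives at a barrier that comes to 8.3 kcal/mol. The path was followed from one starting conformer.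

B: Where does the step land?

A: On energy, the closure comes with a reaction energy that comes to -26.6 kcal/mol from one end of the path to the other. The potential approximates ωB97M-V with def2-TZVPD.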